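`[CH:3]#[N+:4][S-:8].[CH2:9]=[O:1]>>[CH:3]1=[N:4][S:8][CH2:9][O:1]1`

`[CH:3]#[N+:4][S-:8].C[CH:9]=[O:1]>>C[C@@H:9]1[S:8][N:4]=[CH:3][O:1]1`

The two reactions drawn here belong to one class: read from left to right, each is a 1,3-dipolar cycloaddition of a nitrile sulfide to a carbonyl group.

One group separates the two: where the hydrogen member has a hydrogen on C9, the methyl member has a methyl group. That group sits directly on C9, an atom that gains a bond in the reaction. The carbonyl partner is formaldehyde in the hydrogen member and acetaldehyde in the methyl member, with C9 double-bonded to O1 in each. Both members share the other partner, the parent nitrile sulfide: a chain of C3, N4 and S8 with one hydrogen on C3, a triple bond C3-N4, a formal plus charge on N4 and a formal minus charge on S8. Two bonds form, C3-O1 and S8-C9. No bond is lost outright: O1-C9 drops to a single bond, and C3-N4, drawn triple, is drawn double in the product. Each product is a five-membered ring of one oxygen, one sulfur, one nitrogen and two carbons, and the methyl member's product keeps its methyl group on the ring carbon between sulfur and oxygen.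

Each structure is the one optimised at B3LYP-D3(BJ)/def2-SVP, whatever the level of its energy; two barriers that lie 1.0 kcal/mol or less apart count as too close to call; a barrier means, for both members, the height above the separated molecules; the barriers are told in electronic energy, in the gas phase.

The hydrogen member's barrier stands at 4.6 kcal/mol and the methyl member's at 7.5 kcal/mol at M06-2X/def2-TZVP; the gap is 2.9 kcal/mol, and the lower barrier is the hydrogen member's.

At ωB97M-V/def2-TZVP the barrier is 3.5 kcal/mol for the hydrogen member and 6.2 kcal/mol for the methyl member, a gap of 2.7 kcal/mol with the hydrogen member as the lower.

The hydrogen member's barrier moves by -1.1 kcal/mol from M06-2X/def2-TZVP to ωB97M-V/def2-TZVP, the methyl member's by -1.3 kcal/mol; the gap, the methyl member's barrier less the hydrogen member's, goes from +2.9 kcal/mol to +2.7 kcal/mol: a move of 0.2 kcal/mol.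

For the 31 pairs counted in this class, which 31 reactions make up, the median size of a barrier's move is 1.9 kcal/mol, that of a gap's move 0.4 kcal/mol; 0.6 kcal/mol or less holds for eight of ten gaps; of the 25 pairs whose gap is called at M06-2X/def2-TZVP, the order is kept at ωB97M-V/def2-TZVP by 25, turned round by none and too close to call for none; this pair is one of those counted.

If a further pair of this class is in question, take the gap at M06-2X/def2-TZVP as the estimate of the gap at ωB97M-V/def2-TZVP, usually to within 0.6 kcal/mol; against a gap's 0.4 kcal/mol, a barrier's own median move is 1.9 kcal/mol: twice as much or more; what is counted is how the change of level carries through a pair, not the error of either level.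

For this pair the gap's move is 0.2 kcal/mol: within the 0.6 kcal/mol of eight in ten; the order of the two holds, with the hydrogen member the lower at M06-2X/def2-TZVP as at ωB97M-V/def2-TZVP.

How often such an estimate holds was counted on some computed cases of the class; for further cases it may hold less often.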